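`CO[C:7](=[O:8])[N-:2][N+:1]#[C:4]c1ccc(C#N)cc1`

A methoxy group sits on C7, the carbonyl carbon, and a benzene ring sits on C4, with a cyano group para to C4 on that ring. Both of these carbons belong to one open-chain molecule, and the step as drawn is `CO[C:7](=[O:8])[N-:2][N+:1]#[C:4]c1ccc(C#N)cc1>>CO[c:7]1[o:8][c:4](-c2ccc(C#N)cc2)[n:1][n:2]1`. The step drawn here, read from left to right, is a ring closure of an N-acyl nitrile imine to a 1,3,4-oxadiazole. The ring closes through the carbonyl oxygen of the alkoxycarbonyl group on nitrogen, not through that group's alkoxy oxygen.

On the left, `CO[C:7](=[O:8])[N-:2][N+:1]#[C:4]c1ccc(C#N)cc1` has a run of five atoms that matter here: C4, N1, N2, C7 and O8, in that order along the chain. C4 and N1 share a triple bond as drawn. N1 carries a formal positive charge and its neighbour N2 a formal negative charge, and the molecule as a whole is neutral. The alkoxycarbonyl group hangs on N2 through C7, and C7 has its double bond to O8. On the right, `CO[c:7]1[n:2][n:1][c:4](-c2ccc(C#N)cc2)[o:8]1` is again one molecule, made of the same atoms, now a five-membered ring with no formal charge on any atom. The new bond is C4-O8, which joins the two ends of that run of five atoms. No link between two atoms is broken in the drawing. What changes at the other bonds is their drawn order. C7-O8 drops to a single bond, and N2-C7 rises to a double bond. C4-N1 goes from a triple bond to a double bond. O8 is now the ring oxygen, held between C4 and C7.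

Throughout this class one molecule becomes another; everything here is at B3LYP-D3(BJ)/def2-SVP in the gas phase, the geometries and harmonic frequencies too; each reaction energy is the difference between the reactant and the product, each at its lowest located minimum: what the product side has, less what the reactant side has; each species counts as an ideal gas at 1 atm, 298.15 K. In electronic energy the reaction energy is -23.0 kcal/mol, in free energy -19.4 kcal/mol: this step's correction comes to +3.6 kcal/mol. Zero-point energy and thermal enthalpy give +0.7 kcal/mol of the correction, the entropy term +2.9 kcal/mol. Across all classes, over 14,077 computed steps in which one molecule becomes another (none larger than 26 non-hydrogen atoms), the median of the corrections is 0.0 kcal/mol and four in five fall between -1.7 kcal/mol and +2.8 kcal/mol; for a step whose class is not counted, that gives: the electronic reaction energy as it stands, margin 2.8 kcal/mol. Set apart as this class, 134 counted steps show a median correction of +3.7 kcal/mol, with +3.3 kcal/mol to +4.4 kcal/mol for four in five; this step lies inside that range. The class's rule gives a further step's reaction energy in free energy as its electronic reaction energy plus 3.7 kcal/mol, give or take 0.7 kcal/mol (how far that range reaches from its median); the two margins come from how far the corrections scatter; the error of the level itself is in neither. Here the rule by the count of molecules leaves -23.0 kcal/mol as it stands, and the calculation gives -19.4 kcal/mol: a gap of 3.6 kcal/mol, outside that rule's margin of 2.8 kcal/mol. The class's rule yields -23.0 kcal/mol plus 3.7 kcal/mol, that is -19.3 kcal/mol, and leaves 0.1 kcal/mol to the computed -19.4 kcal/mol: inside the class's margin of 0.7 kcal/mol; on this step the class's rule is the closer of the two. This step's electronic reaction energy is better taken from ωB97M-V/def2-TZVP, which on the same geometries gives -32.2 kcal/mol.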